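`CC/[C:5](C)=[S+:4]/[O-:2].C[C:9]#[C:7]Br>>CC[C@@:5]1(C)[S:4][O:2][C:9](C)=[C:7]1Br`

`C/[C:5](c1c(F)c(F)c(F)c(F)c1F)=[S+:4]\[O-:2].C[C:9]#[C:7]Br>>C[C@@:5]1(c2c(F)c(F)c(F)c(F)c2F)[S:4][O:2][C:9](C)=[C:7]1Br`

Read from left to right, both reactions drawn here are of one class: each is a 1,3-dipolar cycloaddition of a sulfine (a thiocarbonyl oxide) to an alkyne.

What stays the same in both reactions is the alkyne and the set of reacting atoms. The alkyne carries a bromine atom on C7 and a methyl group on C9, and these two carbons are joined by a triple bond. The other partner is a sulfine, a chain of three atoms in which C5 is double-bonded to S4 and S4 is single-bonded to O2; S4 carries a formal positive charge and O2 a formal negative charge. In each sulfine, C5 also carries a methyl group. Two bonds form, C5-C7 and O2-C9, and the drawing marks none that breaks. The C5-S4 bond drops to a single bond, and C7-C9 is drawn as a double bond in the product. The one group that is changed is the remaining substituent on C5: an ethyl group in the ethyl member, and a pentafluorophenyl ring, joined through one ring carbon, in the pentafluorophenyl member. This group sits directly on C5, an atom that gains a bond. Each product is a five-membered ring of C5, S4, O2, C9 and C7, drawn with no formal charges. In that ring, C5 has four single bonds, to the methyl group, the changed group, S4 and C7, and is drawn as a stereocentre. C7 keeps the bromine atom, and C9 keeps its methyl group and is bonded to O2.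

Each structure is the one optimised in the gas phase, with the solvent model added by a single-point calculation; the two barriers have the same kind of zero: the separated molecules; a gap is called only where it is larger than 1.0 kcal/mol; the kind of energy and the level stay the same throughout: electronic energy, at B3LYP-D3(BJ)/def2-SVP. In the gas phase the barrier is 12.2 kcal/mol for the ethyl member and 11.8 kcal/mol for the pentafluorophenyl member, a gap of 0.4 kcal/mol: too close to call. For the ethyl member the barrier in a conductor-like polarizable continuum model of acetonitrile is 16.1 kcal/mol, for the pentafluorophenyl member it is 14.9 kcal/mol: the two lie 1.2 kcal/mol apart, and the pentafluorophenyl member has the lower barrier. The barriers move by +3.9 kcal/mol for the ethyl member and by +3.1 kcal/mol for the pentafluorophenyl member between the gas phase and the conductor-like model of acetonitrile: the gap (the pentafluorophenyl member's barrier less the ethyl member's) goes from -0.4 kcal/mol to -1.2 kcal/mol and so moves by 0.8 kcal/mol. Among 562 counted pairs that 457 reactions of the class form, the sizes of the moves have these medians: 3.0 kcal/mol for a barrier, 0.4 kcal/mol for a gap; for eight of ten gaps the move is 1.0 kcal/mol or less; the order that is called in the gas phase, in 276 pairs, stands in the conductor-like model of acetonitrile in 221, is turned round in 1 and is too close to call in 54; this pair is one of those counted. Turning to a further pair of the class, the gap in the gas phase carries over to the conductor-like model of acetonitrile as it is, within 1.0 kcal/mol in eight cases of ten; a barrier by itself moves by 3.0 kcal/mol in the median, at least twice as far as a gap (0.4 kcal/mol); none of these numbers says how accurate the continuum model is. This pair's gap moves by 0.8 kcal/mol, within the allowance of 1.0 kcal/mol; in the gas phase the two are too close to call; in the conductor-like model of acetonitrile the pentafluorophenyl member has the lower barrier.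

How often such an estimate holds was counted on some computed cases of the class; for further cases it may hold less often.

Oxidised sulfur needs a larger basis than def2-SVP. Outside that comparison, on the same geometries, the more reliable ωB97M-V/def2-TZVP gives gas-phase barriers of 22.2 kcal/mol for the ethyl member and 21.8 kcal/mol for the pentafluorophenyl member.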